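Which bonds change in the step `[BH3-:3][NH3+:5].COC[C:4](C(C)C)=[O:7]>>[BH2:3][NH2:5].COC[C@@H:4](C(C)C)[OH:7]`, and what sits at its reacting atoms?

The step drawn here, read from left to right, is a transfer of two hydrogens from an amine borane to a carbonyl group.

The carbonyl carbon C4 of the ketone `COC[C:4](=[O:7])C(C)C` bears a methoxymethyl group and an isopropyl group, and the carbonyl oxygen O7 is bonded to C4 alone and carries no hydrogen. In the amine borane `[BH3-:3][NH3+:5]`, boron B3 and nitrogen N5 are bonded to each other. B3 carries three hydrogens, H3 among them, and a formal negative charge; N5 carries three hydrogens, H5 among them, and a formal positive charge. B3-H3 breaks and H3-C4 forms: H3 passes from boron to C4. H5-N5 breaks and H5-O7 forms: H5 passes from nitrogen to O7. C4-O7 drops to a single bond. One product is `[BH2:3][NH2:5]`, in which B3 and N5 each carry two hydrogens and no formal charge. The other is the alcohol `COC[C@H:4]([OH:7])C(C)C`, in which C4 is a stereocentre, drawn as one enantiomer.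

Barriers are told in electronic energy, at B3LYP-D3(BJ)/def2-SVP; the structures are the gas-phase ones throughout, and a solvent model is laid on them in single-point calculations; the zero of every barrier is the separated molecules. This step's barrier stands at 8.2 kcal/mol in a conductor-like polarizable continuum model of acetonitrile and at 9.8 kcal/mol in the SMD (solvation model based on density) continuum model of acetonitrile; the shift with the change of model is +1.6 kcal/mol. Among the steps counted for the class, 292 in all, the shift of the barrier has +1.4 kcal/mol as its median and +1.1 kcal/mol to +1.6 kcal/mol as the span of eight in ten; this step is one of the counted; it lies at the upper edge of that span. If a further step of this class is in question, to get the barrier in the SMD model of acetonitrile, add 1.4 kcal/mol to the one in the conductor-like model of acetonitrile, plus or minus 0.3 kcal/mol, the farthest that the span runs from its median; such a margin leaves each model's own error aside. With this step's own numbers the rule reads 8.2 kcal/mol plus 1.4 kcal/mol, or 9.6 kcal/mol; in the SMD model of acetonitrile the calculation finds 9.8 kcal/mol, so that 0.2 kcal/mol lies between the two, inside the margin; with nothing added the gap would be 1.6 kcal/mol.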